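In `CC(C)(C)O[C:5]([O:4][CH2:3][CH:6]=[CH2:1])=[CH2:8]` the carbon C5 carries two oxygen substituents, a tert-butoxy group and the allyloxy oxygen O4, and is doubly bonded to the terminal methylene C8. O4 is joined through the methylene C3 to the vinyl unit made of C6 and the terminal C1. In the product `CC(C)(C)O[C:5](=[O:4])[CH2:8][CH2:1][CH:6]=[CH2:3]` the chain is reconnected. C8-C1 forms, and O4-C3 breaks. C5-O4 rises to a double bond and C3-C6 rises to a double bond. C8-C5 drops to a single bond, and C6-C1 drops to a single bond. At the transition state the reacting atoms form a ring of six atoms in a chair shape.

From these structures the forecaster reasoned that the alkoxy group on C5 acts as a donor toward the adjacent double bond and would stabilise a transition state with some ion-pair character. It reasoned that the tert-butyl group is remote from the electronic picture. The barrier was therefore expected to lie below that of an allyl vinyl ether without this substituent. For the reaction energy, the forecaster argued that the new ester carbonyl should release more energy than the unsubstituted rearrangement does.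

A convention is needed before any value is quoted: what follows is electronic energy at ωB97M-V/def2-TZVP on geometries from B3LYP-D3(BJ)/def2-SVP in the gas phase wherever nothing else is named, with each barrier counted from the reactant at its lowest located minimum. For the chair saddle point the calculation finds a barrier in electronic energy above the reactant at its lowest located minimum at ωB97M-V/def2-TZVP//B3LYP-D3(BJ)/def2-SVP in the gas phase that comes to 24.5 kcal/mol. On this quantity, the blind forecast of 24.0 kcal/mol for the barrier in electronic energy above the reactant at its lowest located minimum at ωB97M-V/def2-TZVP//B3LYP-D3(BJ)/def2-SVP in the gas phase came out 0.5 kcal/mol too low, which counts as a hit. The energy balance of the two sides is a reaction energy of -36.4 kcal/mol in electronic energy between the separate, relaxed molecules of the two sides at ωB97M-V/def2-TZVP//B3LYP-D3(BJ)/def2-SVP in the gas phase. The blind forecast of -27.0 kcal/mol for the reaction energy in electronic energy between the separate, relaxed molecules of the two sides at ωB97M-V/def2-TZVP//B3LYP-D3(BJ)/def2-SVP in the gas phase came out 9.4 kcal/mol too high.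

The same saddle point can be quoted in other kinds of energy. With vibrational zero-point terms included, going from electronic energy to electronic energy with zero-point energy at B3LYP-D3(BJ)/def2-SVP in the gas phase moves the barrier, counted from the reactant at its lowest located minimum, by 1.0 kcal/mol, which counts as about the same. Next comes the thermal correction: going from electronic energy to enthalpy at B3LYP-D3(BJ)/def2-SVP in the gas phase lowers the barrier, counted from the reactant at its lowest located minimum, by 1.4 kcal/mol. The free energy of activation is the difference in free energy between the transition state and the reactant, combining the enthalpy of activation with the temperature-weighted entropy of activation. In the harmonic treatment the computed value is a barrier in free energy (harmonic, 1 atm) above the reactant at its lowest located minimum at ωB97M-V/def2-TZVP//B3LYP-D3(BJ)/def2-SVP in the gas phase that comes to 24.7 kcal/mol. When the low modes are handled after Grimme, the result is a barrier in free energy (low modes after Grimme, 1 atm) above the reactant at its lowest located minimum at ωB97M-V/def2-TZVP//B3LYP-D3(BJ)/def2-SVP in the gas phase that comes to 24.3 kcal/mol. Changing the standard state in that treatment leaves a barrier in free energy (low modes after Grimme, 1 M) above the reactant at its lowest located minimum at ωB97M-V/def2-TZVP//B3LYP-D3(BJ)/def2-SVP in the gas phase that comes to 24.3 kcal/mol.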